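Which bonds are gone and which are new on the product side of the step `CC(C)(C)[C:8]1=[C:2](C)[CH2:4][S:6](=O)(=O)[CH2:9]1>>CC(C)(C)[C:8]([C:2](C)=[CH2:4])=[CH2:9].O=[S:6]=O`, and what is each molecule on its two sides?

In the reactant `C[C:2]1=[C:8](C(C)(C)C)[CH2:9][S:6](=O)(=O)[CH2:4]1`, a tert-butyl group sits on C8 and a methyl group on C2, and a ring double bond joins these two carbons. C9 stands next to C8 and C4 next to C2; both are methylene carbons, and each is bonded to S6, which bears two oxygen atoms. The step drawn here, read from left to right, is a cheletropic loss of sulfur dioxide from a 3-sulfolene to a diene.

The ring of the reactant has five members, four carbons and one sulfur. Neither C8 nor C2 carries a hydrogen atom, while C9 and C4 carry two each. The product side holds two separate molecules. One is the open-chain diene `[CH2:4]=[C:2](C)[C:8](=[CH2:9])C(C)(C)C`, whose four-carbon chain runs C9, C8, C2, C4. The other is sulfur dioxide `O=[S:6]=O`, in which S6 is bonded to oxygen alone. The bonds C9-S6 and C4-S6 break. The product side holds no sigma bond between atoms that were unbonded in the reactant: the new double bonds lie between neighbours of the ring. C9-C8 rises to a double bond. C2-C4 rises to a double bond. C8-C2 drops to a single bond.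

All energies are electronic energies in the gas phase; both levels are run on one set of geometries, from B3LYP-D3(BJ)/def2-SVP; by reaction energy is meant the difference between the separate, relaxed molecules of the two sides. This step's reaction energy is 10.9 kcal/mol at B3LYP-D3(BJ)/def2-SVP and 16.0 kcal/mol at B3LYP-D3(BJ)/def2-TZVP: the reaction energy shifts by +5.1 kcal/mol. Among the 493 steps counted for this class, shifts run from +2.3 kcal/mol to +5.6 kcal/mol in eight cases of ten, with a median of +4.1 kcal/mol; this step, one of those counted, lies inside that span. On a further step of the class, the estimate of the reaction energy at B3LYP-D3(BJ)/def2-TZVP is the value at B3LYP-D3(BJ)/def2-SVP plus 4.1 kcal/mol, allowing 1.8 kcal/mol, as far as that span reaches from the median; the margin is on the shift between the two levels alone, not on how accurate either level is. Worked on this step, 10.9 kcal/mol plus 4.1 kcal/mol makes 15.0 kcal/mol, where B3LYP-D3(BJ)/def2-TZVP gives 16.0 kcal/mol; 1.0 kcal/mol apart, inside the margin.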